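The forecaster reasoned from `C[CH2:9][NH:4][CH:8]=[O:6]>>[O+:6]#[C-:8].[H]/[N:4]=[CH:9]/C.[H][H]` that one unimolecular pass would take the molecule apart.

What can be read off the drawing? An ethyl group stands on N4, and its carbon C9 carries H9 and a methyl group. The formyl carbon C8 carries H8 and O6. The two hydrogens that meet sit on different carbons, with N4 between those carbons. C8-H8, C9-H9 and N4-C8 break, H9-H8 forms, and C9-N4 rises to a double bond. Carbon monoxide keeps C8 and O6, and the imine keeps N4 and C9.

What would such a step cost? The forecaster reasoned that two carbon-hydrogen bonds and a strong amide carbon-nitrogen bond would have to go at the same time. It thought the strong triple bond of carbon monoxide would repay part of that cost, along with the new hydrogen-hydrogen and carbon-nitrogen bonds. The forecaster inferred a figure for the barrier from that balance.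

How would the saddle point look? The forecaster pictured the two hydrogens coming close before the heavy-atom bonds let go. It reasoned that H9-H8 would be nearly formed at the saddle point. C8-H8 should then be strongly stretched.

And where on the path would that point lie? The forecaster judged that the leaving bonds would be substantially broken by then. It inferred a late transition state, with product-like fragments taking shape.

How high is the climb, then? Here, barriers are counted from the minimum at the reactant end of the path; unless something else is named they are given in electronic energy, in the gas phase, at ωB97M-V/def2-TZVP//B3LYP-D3(BJ)/def2-SVP. With the saddle point and the minima on both sides kept as optimised at B3LYP-D3(BJ)/def2-SVP, the barrier in electronic energy above the minimum at the reactant end of the path in the gas phase comes to 83.6 kcal/mol at B3LYP-D3(BJ)/def2-SVP, 86.0 kcal/mol at M06-2X/def2-TZVP and 85.1 kcal/mol at ωB97M-V/def2-TZVP. The blind forecast of 80.0 kcal/mol for the barrier in electronic energy above the minimum at the reactant end of the path at ωB97M-V/def2-TZVP//B3LYP-D3(BJ)/def2-SVP in the gas phase lies 5.1 kcal/mol under the calculated value. The path as a whole comes with a reaction energy of 42.7 kcal/mol in electronic energy between the minima at the two ends of the path at ωB97M-V/def2-TZVP//B3LYP-D3(BJ)/def2-SVP in the gas phase.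

How close are the two hydrogens at the saddle point? The path ends with H9-H8 at 0.76 Å at the product end of the path. The optimised saddle point has H9-H8 at 0.90 Å at the transition state. The forecast of 0.98 Å for H9-H8 is 0.08 Å longer than the calculated value and counts as a hit.

How stretched is the bond from the formyl carbon to its hydrogen? The path begins with C8-H8 at 1.12 Å at the reactant end of the path and passes through C8-H8 at 1.62 Å at the transition state. The forecast of 1.50 Å for C8-H8 is 0.12 Å shorter than the calculated value.

What of C9-H9 and N4-C8? They begin with C9-H9 at 1.10 Å at the reactant end of the path and N4-C8 at 1.36 Å. The same saddle point has C9-H9 at 1.68 Å at the transition state and N4-C8 at 1.82 Å. C9-H9 at the transition state, 1.68 Å, is longer than C8-H8, 1.62 Å.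

What do the electrons say at that point? By bond order is meant the Wiberg bond order in the IAO basis, by charge the IAO charge, at B3LYP-D3(BJ)/def2-SVP. The new bond between the hydrogens shows an H9-H8 bond order of 0.59 at the transition state. The bond order of C8-H8 at the transition state, 0.30, and that of C9-H9, 0.28, are about the same, and the bond order of N4-C8 at the transition state, 0.57, is larger than that of C9-H9, 0.28. Around them stand a C8-O6 bond order of 2.23 at the transition state and a C9-N4 bond order of 1.51.

What happens to the charge on the two hydrogens? The path opens with 0.13 e on H9 at the reactant end of the path and passes through -0.05 e on H9 at the transition state. For the other hydrogen the same two points give 0.08 e on H8 at the reactant end of the path and 0.05 e on H8 at the transition state.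

Do the bonds move as one? Along the path the bonds change in one stage. Along the path C9-H9 and C8-H8 change together, and along the path C9-H9 and H9-H8 change together. Along the path H9-H8 and N4-C8 change together. At the transition state, C9-H9 and C8-H8 are about equally far along, with a synchronicity of 0.94 at the transition state.

Where, finally, does the saddle point stand on the path? H9-H8 stands at 60% of its change in bond order at the transition state, and C8-H8 stands at 66% of its change in bond order. C9-H9 stands at 71% of its change in bond order, and N4-C8 stands at 54% of its change in bond order. On average the four forming and breaking bonds stand at 63% of their change in bond order. The blind forecast that the transition state would be late holds: this is a late transition state.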